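`c1ccc(C[C:4]2=[CH:9][CH2:2][S:3][CH:6]=[CH:1]2)cc1>>c1ccc(C/[C:4](=[CH:1]/[CH:6]=[S:3])[CH:9]=[CH2:2])cc1` is the benzyl member, and `[CH:4]1=[CH:9][CH2:2][S:3][CH:6]=[CH:1]1>>[CH:4](/[CH:9]=[CH2:2])=[CH:1]/[CH:6]=[S:3]` is the hydrogen member. The two reactions shown share their class: either one, taken from left to right as drawn, is a six-electron ring opening of a 2H-thiopyran, in which the bond from sulfur to the saturated ring carbon breaks, to an open-chain thiocarbonyl compound with a cis middle double bond.

The two structures differ at one place: on C4, the benzyl member carries a benzyl group where the hydrogen member carries a hydrogen atom. The left-hand side of each reaction is a six-membered ring of five carbons and one sulfur. In ring order its atoms are C4, C9, C2, S3, C6 and C1, and C1 closes back onto C4. The right-hand side of each reaction is an open chain, with C2 as a terminal methylene carbon at one end and S3 as a thiocarbonyl sulfur at the other. For the two members alike, the S3-C2 bond is lost. The right-hand side has double bonds at C2-C9, C4-C1 and S3-C6, each a single bond on the left-hand side. The double bonds C9-C4 and C1-C6 of the left-hand side are single bonds on the right-hand side. On each side, the benzyl group is attached through its methylene carbon to C4, which is itself an atom whose bonds change. C4 is not an end of the lost bond: C9 lies between C4 and C2, and C1 and C6 lie between C4 and S3.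

Reactants and products keep their gas-phase structures, and the solvent model is applied to these in a single-point calculation; right-hand side less left-hand side, taken between the reactant and the product, each at its lowest located minimum: that is either member's reaction energy; the level B3LYP-D3(BJ)/def2-SVP and electronic energy are common to the four reaction energies; a difference of 1.0 kcal/mol or less is too close to call; above that, the lower reaction energy is the more negative or less positive one. In the gas phase the benzyl member shows a reaction energy of 14.0 kcal/mol, the hydrogen member one of 12.9 kcal/mol; the difference comes to 1.1 kcal/mol, and the lower value belongs to the hydrogen member. Taken in a conductor-like polarizable continuum model of toluene, the reaction energy is 13.2 kcal/mol in the benzyl member's case and 12.2 kcal/mol in the hydrogen member's, 1.0 kcal/mol from each other: no lower member is named. The hydrogen member's reaction energy less the benzyl member's equals the energy of an exchange on paper, in which the hydrogen member's reaction runs forwards and the benzyl member's backwards. The shifts from the gas phase to the conductor-like model of toluene are -0.8 kcal/mol (the benzyl member) and -0.7 kcal/mol (the hydrogen member); the difference reads -1.1 kcal/mol in the gas phase and -1.0 kcal/mol in the conductor-like model of toluene and so changes by 0.1 kcal/mol. For 222 pairs from 205 reactions of the class, one reaction energy shifts by 0.7 kcal/mol and a pair's difference by 0.3 kcal/mol (median sizes); in eight pairs out of ten the difference changes by 0.6 kcal/mol at most; a lower member is named in the gas phase in 181 pairs; in the conductor-like model of toluene that member stays lower in 177, gives way in none, and the call is too close in 4; this pair is part of that count. For one more pair from the class, estimate the difference in the conductor-like model of toluene by the one in the gas phase; eight times out of ten the two lie within 0.6 kcal/mol; in 177 of the 181 ranked pairs the lower member stays the same; one reaction energy alone shifts by 0.7 kcal/mol in the median, at least double the 0.3 kcal/mol of a difference; what is measured is the change of medium, not the error of the continuum model. For this pair the rule is off by 0.1 kcal/mol, a miss within the 0.6 kcal/mol that covers eight pairs in ten; the ranking that can be given in the gas phase, with the hydrogen member lower, is too close to call in the conductor-like model of toluene.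

How often such an estimate holds was counted on some computed cases of the class; for further cases it may hold less often.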